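Three bonds have to be made or broken in `CC(=O)N(C)[CH2:1][CH2:2][S@:8](C)=[O:7]>>CC(=O)N(C)[CH:1]=[CH2:2].C[S:8][OH:7]`: H1-O7 forms, while H1-C1 and C2-S8 break. As drawn, from left to right, this step is a sulfoxide syn elimination. The reactant is a single neutral molecule, an acetamide whose nitrogen carries three carbon substituents: the acetyl carbon, a methyl group and C1. No hydrogen stands on that nitrogen. From the nitrogen a two-carbon chain runs through C1 to C2, and C2 is bonded to the sulfoxide sulfur S8. Both chain carbons are methylene carbons: C1 bears H1 and one further hydrogen, as well as the nitrogen and C2, while C2 bears two hydrogens, C1 and S8. S8 carries a methyl group, the oxygen O7 and C2, and it is drawn as a stereocentre. O7 is terminal, bonded to S8 alone. Along the chain the atoms run C1, C2, S8, O7, and H1 on C1 is the hydrogen that O7 takes up. The acetyl group and the methyl group on nitrogen carry no labels and stand outside the changing bonds. One molecule gives two. S8-O7 drops to a single bond, C1-C2 rises to a double bond, and the nitrogen now bears a vinyl group in which C1 keeps one hydrogen and C2 is a methylene end. The other product holds S8 with its methyl group and O7, and the former H1 now stands on O7; S8 is no longer a stereocentre. The geometries come from B3LYP-D3(BJ)/def2-SVP; the barriers, electronic energies in the gas phase, count from the reactant at its lowest located minimum. This step's barrier is 29.3 kcal/mol at B3LYP-D3(BJ)/def2-SVP and 36.3 kcal/mol at B3LYP-D3(BJ)/def2-TZVP: it moves by +7.0 kcal/mol. That move has a median of +6.5 kcal/mol in its class (60 steps computed alike) and runs from +5.7 kcal/mol to +7.4 kcal/mol in eight of ten: this step lies inside that span. For a next step of this class computed alike: add the class's median to the barrier at B3LYP-D3(BJ)/def2-SVP and allow for 0.9 kcal/mol: in eight of ten or more of these steps the sum lay that near the barrier at B3LYP-D3(BJ)/def2-TZVP. For this step the sum is 35.8 kcal/mol and the barrier at B3LYP-D3(BJ)/def2-TZVP 36.3 kcal/mol: 0.5 kcal/mol apart, within the allowance; without the median added the miss is 7.0 kcal/mol; this step is itself among the 60 steps counted.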